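The question is what the change from the dimethylcarbamoyl group to the 3-pyridyl group does to the barrier and the transition state of this ring closure.

The step is drawn as `O=[N+]([O-])/[CH:9]=[CH:3]/[CH:4]=[CH2:6].CN(C)C(=O)C[CH:2]=[O:1]>>CN(C)C(=O)C[C@H:2]1[CH2:6][CH:4]=[CH:3][C@H:9]([N+](=O)[O-])[O:1]1`. The other member uses the aldehyde `[O:1]=[CH:2]Cc1cccnc1` in place of `CN(C)C(=O)C[CH:2]=[O:1]`, and both members share the diene `[CH2:6]=[CH:4]/[CH:3]=[CH:9]/[N+](=O)[O-]`. The nitro group sits on C9, at one end of the diene, and C6 is the methylene end at the other. In each aldehyde, C2 carries O1 and a methylene group. That methylene bears the varied group, so the change stands one atom away from C2, an atom that gains a bond, and lies on no reacting atom itself. Two bonds form, C6-C2 and C9-O1, and a ring of six atoms closes with O1 in it. C2-O1, C3-C9 and C4-C6 drop to single bonds, and C4-C3 rises to a double bond.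

The forecaster reasoned that the amide carbonyl would withdraw through the methylene and make C2 more electrophilic. That should help C6 attack C2. The forecaster expected the pyridine ring to be mostly a spectator. The forecaster reasoned that the amide oxygen could also offer an electrostatic stabilization. The forecaster concluded that the dimethylcarbamoyl member would have the lower barrier, and it guessed a size for the gap.

Here the level is ωB97M-V/def2-TZVP//B3LYP-D3(BJ)/def2-SVP in the gas phase, energies are told in electronic energy and a barrier is measured from the separated molecules, save where something else is named. Each member's transition state is the exo one; the endo paths are not compared here. The blind forecast that the dimethylcarbamoyl member would have the lower barrier holds: the barrier in electronic energy above the separated molecules at ωB97M-V/def2-TZVP//B3LYP-D3(BJ)/def2-SVP in the gas phase for the dimethylcarbamoyl member, 23.2 kcal/mol, is lower than that for the 3-pyridyl member, 28.9 kcal/mol. Now the margin. The blind forecast of 1.5 kcal/mol for the gap by which the dimethylcarbamoyl member would lie below the other, both barriers taken in electronic energy above the separated molecules at ωB97M-V/def2-TZVP//B3LYP-D3(BJ)/def2-SVP in the gas phase, came out 4.2 kcal/mol too small. The barrier in electronic energy above the separated molecules at ωB97M-V/def2-TZVP//B3LYP-D3(BJ)/def2-SVP in the gas phase of the 3-pyridyl member lies 5.7 kcal/mol above that of the dimethylcarbamoyl member.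

Now to the transition states, each in its own right. The calculation finds lengths of 2.02 Å for C6-C2 and 1.99 Å for C9-O1 at the transition state of the dimethylcarbamoyl member, and lengths of 2.07 Å for C6-C2 and 1.96 Å for C9-O1 at the transition state of the 3-pyridyl member. The varied group hangs on the methylene beside C2. The bond to ask about next is C6-C2. C6-C2 at the transition state of the 3-pyridyl member, 2.07 Å, is longer than that bond at the transition state of the dimethylcarbamoyl member, 2.02 Å.

The other forming bond is C9-O1, at the oxygen end of the aldehyde. By bond order is meant the Wiberg bond order in the IAO basis, at B3LYP-D3(BJ)/def2-SVP. Taking that distance and the progress of both forming bonds, the two members are about the same in the C9-O1 distance, the share of its change in bond order that C6-C2 has made and the share of its change in bond order that C9-O1 has made, all at the transition state. As for the position along the path, the transition state is central in both members.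

At the end of the step stand the two products, and the reaction energy in electronic energy between the separate, relaxed molecules of the two sides at ωB97M-V/def2-TZVP//B3LYP-D3(BJ)/def2-SVP in the gas phase for the dimethylcarbamoyl member, -33.3 kcal/mol, and that for the 3-pyridyl member, -33.0 kcal/mol, are about the same.

One more comparison remains, on the barriers. The barrier in electronic energy above the separated molecules at B3LYP-D3(BJ)/def2-SVP in the gas phase for the dimethylcarbamoyl member, 16.2 kcal/mol, is lower than that for the 3-pyridyl member, 22.9 kcal/mol.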